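Groups first, straight from the drawing: `O=C(c1c(C)ocn1)N(c1c(F)cc(c[c:7]1)N1C(=O)c2cccc(c2C1=O)C)C[CH:4]=[CH2:1]>>c1c(c[c:7]2c(c1F)N(C[CH:4][CH2:1]2)C(c1c(ocn1)C)=O)N1C(c2c(cccc2C1=O)C)=O`. C7 is the radical carbon of the aryl ring, and one of its ring neighbours carries the amide nitrogen. That nitrogen holds the allyl group and the carbonyl of the methyl-substituted oxazole. The fluorine sits on the ring carbon next to the amide-bearing carbon, on the side away from C7. The imide nitrogen stands two ring bonds from C7. C1 is the terminal methylene of the allyl group, and C4 is the inner alkene carbon. C1-C7 forms, C1-C4 turns into a single bond, and the product carries its radical on C4. This is a six-membered ring closure by an aryl radical on an allyl group.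

The forecaster reasoned that aryl radicals are very reactive. The forecaster argued that a strong carbon-carbon sigma bond replaces a pi bond, so the transition state should be early and the forming bond long. The forecaster judged the tether to be the main penalty, because the three-atom link must bend to bring C1 to C7. The forecaster expected a barrier somewhat above that of simple intermolecular additions of aryl radicals to terminal alkenes.

Now the geometry. For the alkene, the computation finds C1-C4 measuring 1.32 Å at the reactant end. Next comes C1-C7 at 2.31 Å in the transition structure, with C1-C4 at 1.35 Å at the saddle. The forecast of 2.30 Å for C1-C7 lay 0.01 Å too short. The closed ring shows a C1-C7 separation of 1.51 Å at the path's product end, with C1-C4 measuring 1.49 Å at the path's end.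

The source of both geometries and energies is a neural network potential named OrbMol v2. Energies next: the measure is gas-phase electronic energy, from the minimum at the start of the path. The climb comes out as a 5.4 kcal/mol barrier. The blind guess of 8.0 kcal/mol for the barrier proved 2.6 kcal/mol too high. On the balance of the step, the calculation returns a -40.4 kcal/mol reaction energy, from the first minimum to the last. The path was traced from a single starting conformer. The potential stands in for ωB97M-V/def2-TZVPD.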